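Two paths leave the same starting structure, `COC(=O)c1ccc(/[CH:7]=[CH:1]\[O:9][CH2:5][CH:2]=[CH2:6])cc1`, and both make and break the same bonds. The molecule is an ether: O9 holds a three-carbon allyl chain through C5 and a two-carbon vinyl unit through C1. The outer end of the vinyl unit, C7, carries the benzene ring with its methyl ester group in the para position, and the outer end of the allyl chain, C6, is a terminal methylene. Written with its labels, the reaction on both paths is `COC(=O)c1ccc(/[CH:7]=[CH:1]\[O:9][CH2:5][CH:2]=[CH2:6])cc1>>COC(=O)c1ccc([C@@H:7]([CH2:6][CH:2]=[CH2:5])[CH:1]=[O:9])cc1`.

C7-C6 forms and O9-C5 breaks. Around the chain that links them, C1-O9 rises to a double bond, C5-C2 rises to a double bond, C7-C1 drops to a single bond and C2-C6 drops to a single bond. One carbon-carbon bond is made and one carbon-oxygen bond is lost. The product carries an aldehyde group at C1 and a terminal alkene between C5 and C2.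

What differs between the paths is the name of the shape. On both, the reacting atoms C1, C2, C5, C6, C7 and O9 form a ring of six atoms at the transition state; on one path that ring is a boat, on the other a chair. The two products, `[CH2:5]=[CH:2][CH2:6][C@@H:7]([CH:1]=[O:9])c1ccc(C(=O)OC)cc1` from the boat and `[CH2:5]=[CH:2][CH2:6][C@H:7]([CH:1]=[O:9])c1ccc(C(=O)OC)cc1` from the chair, are drawn as mirror images, but the configuration drawn at C7 is arbitrary: the reactant is achiral, and each path gives both enantiomers. Three questions stand open. How long are the changing bonds at each transition state, and how far has each come? How high does each barrier stand above the shared reactant? And what in the two transition states goes along with the gap between them?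

To follow a bond on its way, a measure is needed: bond orders are Wiberg bond orders in the IAO basis, at B3LYP-D3(BJ)/def2-SVP. Take the boat path. Its optimised saddle point has lengths of 2.56 Å for C7-C6 and 2.11 Å for O9-C5 at the boat transition state. In the same structure, C7-C6 has covered 25% of the way to its product bond order, and O9-C5 has covered 68% of the way to its product bond order.

Now the other path, walked in the same way. The optimised structure shows lengths of 2.47 Å for C7-C6 and 2.01 Å for O9-C5 at the chair transition state. Here too, C7-C6 has covered 26% of the way to its product bond order, and O9-C5 has covered 60% of the way to its product bond order.

With both structures in hand, the question of height can be put. How much energy separates each saddle point from the reactant, and how do the two products stand? For all that comes next, energies are given in electronic energy at ωB97M-V/def2-TZVP//B3LYP-D3(BJ)/def2-SVP in the gas phase, unless something else is named, and a barrier is counted from the reactant at its lowest located minimum. Going from the boat path to the chair path lowers the barrier in electronic energy above the reactant at its lowest located minimum at ωB97M-V/def2-TZVP//B3LYP-D3(BJ)/def2-SVP in the gas phase by 4.1 kcal/mol, from 35.5 kcal/mol to 31.4 kcal/mol. On this count, the chair path is favoured over the boat path, of the paths computed. The optimised geometries carry barriers of their own, and there the barrier in electronic energy above the reactant at its lowest located minimum at B3LYP-D3(BJ)/def2-SVP in the gas phase on the chair path, 25.4 kcal/mol, is lower than that on the boat path, 28.5 kcal/mol. For the step as a whole, the reaction energy in electronic energy between the separate, relaxed molecules of the two sides at ωB97M-V/def2-TZVP//B3LYP-D3(BJ)/def2-SVP in the gas phase on the boat path, -16.1 kcal/mol, and that on the chair path, -15.8 kcal/mol, are about the same. Since enantiomers are equal in energy, this small gap can only come from the conformers computed.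

Next comes the inner order of each transition state. Of the forming bond and the breaking bond, which has come further? At the boat transition state, O9-C5 is further along than C7-C6, and O9-C5 is further along than C7-C6 at the chair transition state. And where do the saddle points sit between reactant and product? The transition state is central in both paths.

The two paths can now be set side by side, one bond at a time. Start with the breaking bond, O9-C5. O9-C5 at the chair transition state, 2.01 Å, is shorter than that bond at the boat transition state, 2.11 Å. The share of its change in bond order that O9-C5 has made at the boat transition state, 68%, is larger than that at the chair transition state, 60%. The forming bond, C7-C6, is the remaining one to compare. The share of its change in bond order that C7-C6 has made at the boat transition state, 25%, and that at the chair transition state, 26%, are about the same. The length of that bond remains, and C7-C6 at the chair transition state, 2.47 Å, is shorter than that bond at the boat transition state, 2.56 Å. Does the C7-C6 distance at the transition state go along with the barrier in this pair?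

In this pair the lower barrier in electronic energy above the reactant at its lowest located minimum at ωB97M-V/def2-TZVP//B3LYP-D3(BJ)/def2-SVP in the gas phase goes with the shorter C7-C6 distance at the transition state.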